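Start with the groups on the reacting atoms in `C[C:4](O)=[O:5].O=[CH:9][NH2:7]>>C[CH:4](O)[OH:5].O=[C:9]=[NH:7]`: acetic acid brings the carbonyl carbon C4, which carries a methyl group and a hydroxyl group and is double-bonded to O5, and formamide brings C9, which carries a doubly bound oxygen, the hydrogen H9 and the nitrogen N7, and N7 in turn carries H7 and one further hydrogen. A carbon-hydrogen bond forms, a hydrogen-oxygen bond forms, a carbon-hydrogen bond breaks, a hydrogen-nitrogen bond breaks, a carbon-nitrogen single bond becomes a double bond and a carbon-oxygen double bond becomes a single bond: this pattern the step shares with the other members of its class, steps that start from two molecules, all from a public data set, all recomputed alike. In the steps of one class the same bonds change and the same ones share an atom; the members have at most 9 non-hydrogen atoms. In this pair, formamide is the molecule that gives up two hydrogens and acetic acid is the one that takes them up. H9 passes from carbon to carbon: C9-H9 breaks and C4-H9 forms. H7 passes from nitrogen to oxygen: N7-H7 breaks and O5-H7 forms. In the same step N7-C9 rises to a double bond and C4-O5 drops to a single bond. At the saddle point the reacting atoms C4, H9, C9, N7, H7 and O5 form a ring of six atoms. New in the products are a C4 that bears the methyl group, two hydroxyl groups and H9, and isocyanic acid, in which C9 has two double bonds, one to oxygen and one to N7. Both barriers are electronic energies in the gas phase, counted from the separated molecules, on geometries from B3LYP-D3(BJ)/def2-SVP. 42.0 kcal/mol at B3LYP-D3(BJ)/def2-SVP, 51.2 kcal/mol at ωB97M-V/def2-TZVP: this step's barrier moves by +9.2 kcal/mol between the two. That move has a median of +9.7 kcal/mol in its class (47 steps computed alike) and runs from +8.6 kcal/mol to +10.5 kcal/mol in eight of ten: this step lies inside that span. For a next step of this class computed alike, add the class's median to its barrier at B3LYP-D3(BJ)/def2-SVP and allow 1.1 kcal/mol either way for the barrier at ωB97M-V/def2-TZVP: in the class itself that held for eight of ten or more of the steps. Two distances for this step: 9.2 kcal/mol between its barriers at B3LYP-D3(BJ)/def2-SVP and at ωB97M-V/def2-TZVP as they stand, 0.5 kcal/mol once the median is added (51.7 kcal/mol): the latter is within the allowance. This step is one of the 47 steps counted.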